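Question: which bonds have to be made and broken in `C[Si:5](C)(C)[CH2:4][C:3](c1ccc(Cl)cc1)=[O:2]>>C[Si:5](C)(C)[O:2][C:3](c1ccc(Cl)cc1)=[CH2:4]`, and what stands on each side of the step?

Si5-O2 has to be made and Si5-C4 has to be broken. As drawn, from left to right, this step is a 1,3-shift of a silyl group from carbon to oxygen.

The reactant, `C[Si:5](C)(C)[CH2:4][C:3](=[O:2])c1ccc(Cl)cc1`, is a ketone. Its carbonyl carbon C3 is double-bonded to O2 and carries two further substituents: a para-chlorophenyl ring and the methylene carbon C4. C4 bears two hydrogens and Si5, and Si5 carries three methyl groups, a trimethylsilyl group on carbon. O2 is a terminal atom here, bonded to C3 alone.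

The product, `[CH2:4]=[C:3]([O:2][Si:5](C)(C)C)c1ccc(Cl)cc1`, is a silyl enol ether. Si5 passes from C4 to O2, and O2 now bridges C3 and Si5 through two single bonds. Silicon is bonded to four carbons on the left, and to three carbons and one oxygen on the right. C3-O2 drops to a single bond. C4-C3 rises to a double bond. C4 is now a terminal methylene carbon, bonded to C3 and two hydrogens, and C3 is an alkene carbon bearing O2. The two molecules are neutral isomers.

By reaction energy is meant the difference between the reactant and the product, each at its lowest located minimum; the geometries come from B3LYP-D3(BJ)/def2-SVP and stay the same at both levels; all energies are electronic energies in the gas phase. This step's reaction energy is -6.5 kcal/mol at B3LYP-D3(BJ)/def2-SVP and -9.3 kcal/mol at B3LYP-D3(BJ)/def2-TZVP: the reaction energy shifts by -2.8 kcal/mol. Within the class, over 203 counted steps, the same change of level shifts the reaction energy by -2.5 kcal/mol in the median, by -3.3 kcal/mol to -1.8 kcal/mol in eight of ten; this step, one of those counted, lies inside that span. Given a further step of the class, the reaction energy at B3LYP-D3(BJ)/def2-TZVP is estimated as the one at B3LYP-D3(BJ)/def2-SVP less 2.5 kcal/mol, give or take 0.8 kcal/mol, as far as that span reaches from the median; what the margin covers is the shift's spread among the counted steps, not the error of either level. On this step: -6.5 kcal/mol less 2.5 kcal/mol gives -9.0 kcal/mol; at B3LYP-D3(BJ)/def2-TZVP the calculation gives -9.3 kcal/mol, 0.3 kcal/mol away, inside the margin.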